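`C[C@H]1[C@H](C(=O)N(C)C)[C@@H:7]2[CH:1]=[CH:3][C@H:5]1[C:4](=O)[O:9]2>>O=[C:4]=[O:9].C[C@H]1[C@H](C(=O)N(C)C)[CH:7]=[CH:1][CH:3]=[CH:5]1`

`C[C@@H]1[C@@H](C)[C@H:7]2[CH:1]=[CH:3][C@@H:5]1[C:4](=O)[O:9]2>>O=[C:4]=[O:9].C[C@@H]1[C@@H](C)[CH:7]=[CH:1][CH:3]=[CH:5]1`

One class holds both reactions shown: taken from left to right as drawn, either one is a retro-Diels-Alder loss of carbon dioxide from the bicyclic adduct of a 2-pyrone and an alkene.

The dimethylcarbamoyl member and the methyl member share one labelled core: the bridgehead carbons C5 and C7, the ring double bond C3-C1, the carbonyl carbon C4 and the ring oxygen O9. Both also carry a methyl group on the saturated ring carbon bonded to C5. On the left-hand side of each reaction stands one bicyclic molecule, in which C5 and C7 are linked by three bridges of two atoms each: C3 and C1, C4 and O9, and two saturated ring carbons. On the right-hand side stand two molecules: carbon dioxide, made up of C4, O9 and the carbonyl oxygen on C4, and a six-membered carbocycle with two ring double bonds. The bonds C5-C4 and C7-O9 are gone on the right-hand side. C3-C1 drops to a single bond. C1-C7 and C5-C3 rise to double bonds, and O9-C4 rises to a double bond in the carbon dioxide. The changed group stands on the saturated ring carbon bonded to C7: a dimethylcarbamoyl group in the dimethylcarbamoyl member, a methyl group in the methyl member. On the left-hand side that group therefore sits next to the bridgehead C7. On the right-hand side it sits on the ring carbon next to C7, which is now a doubly bonded atom.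

Either member's reaction energy is a difference between the separate, relaxed molecules of the two sides: right-hand side less left-hand side; the level B3LYP-D3(BJ)/def2-SVP and the gas phase are common to the four reaction energies; the four numbers rest on the structures optimised at B3LYP-D3(BJ)/def2-SVP, on which the harmonic frequencies are computed at the same level; lower means further towards the negative; at 1.0 kcal/mol or less apart, two reaction energies are too close to call; free energy is meant at 298.15 K, with each molecule as an ideal gas at 1 atm; both reactions split one molecule into two; the entropy gained with the new free motion enters only the free energy, with a minus sign. In electronic energy, -2.3 kcal/mol is computed as the reaction energy of the dimethylcarbamoyl member, -2.0 kcal/mol as that of the methyl member: a difference of 0.3 kcal/mol, too close to call. For the reaction energy in free energy the calculation returns -17.8 kcal/mol for the dimethylcarbamoyl member and -16.7 kcal/mol for the methyl member; the two differ by 1.1 kcal/mol, with the dimethylcarbamoyl member the lower. Run the methyl member's reaction forwards and the dimethylcarbamoyl member's backwards, on paper: the energy of that exchange is the methyl member's reaction energy less the dimethylcarbamoyl member's. The dimethylcarbamoyl member's reaction energy shifts by -15.5 kcal/mol between electronic energy and free energy; the methyl member's shifts by -14.7 kcal/mol; with its sign, the difference is +0.3 kcal/mol before and +1.1 kcal/mol after the change, 0.8 kcal/mol apart. From 109 reactions of this class 107 pairs were formed and counted: a pair's difference changes by a median of 0.3 kcal/mol, against 15.3 kcal/mol for a reaction energy alone, both as sizes; in eight pairs out of ten the change is 0.8 kcal/mol or less; for the 50 pairs that can be ranked in electronic energy, the ranking in free energy is the same in 47, reversed in none and too close to call in 3; this pair is one of the pairs counted for the class. Given a further pair from this class, the difference in electronic energy serves as the estimate in free energy, to within 0.8 kcal/mol eight times out of ten; the lower member stays the lower in 47 of 50 pairs that can be ranked; a difference changes by 0.3 kcal/mol in the median, a reaction energy on its own shifts by 15.3 kcal/mol: at least twice as much; what is measured is the change of the kind of energy, not the error of the harmonic treatment. Carried over unchanged, this pair's difference would be off by 0.8 kcal/mol, within the 0.8 kcal/mol allowed; in electronic energy no lower member can be named, while in free energy the dimethylcarbamoyl member lies lower.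

How often such an estimate holds was counted on some computed cases of the class; for further cases it may hold less often.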